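`C[C:3]([CH3:2])=[C:1](C)/[CH:4]=[N:6]/C1CCC1`

Study notes, cyclobutyl imine. C3 carries two methyl groups, and one of them is the C2 methyl, with H2 among its three hydrogens. C3 is double-bonded to C1. C1 has a methyl group of its own and a single bond to C4. C4 carries one hydrogen and is double-bonded to N6, and N6 carries the cyclobutyl group. That ring has four carbons, and none of its bonds changes in the drawing. Reaction as drawn: `C[C:3]([CH3:2])=[C:1](C)/[CH:4]=[N:6]/C1CCC1>>C[C:3](=[CH2:2])/[C:1](C)=[CH:4]\[NH:6]C1CCC1`.

The step drawn here, read from left to right, is a [1,5] sigmatropic shift of hydrogen from a methyl group, cis to the imine carbon and facing the lone pair of nitrogen, to the nitrogen of a 1-azadiene, giving a dienamine.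

Bookkeeping from the two drawings. H2 leaves C2 and ends up on N6: H2-N6 forms and H2-C2 breaks. C2, C3, C1, C4 and N6 stay joined in the same chain. Along that chain the double bonds shift: C2-C3 rises to a double bond, C3-C1 drops to a single bond, C1-C4 rises to a double bond, and C4-N6 drops to a single bond. On the product side, C2 is a methylene end on C3, C3 keeps its other methyl group, C1 keeps its methyl group, and N6 carries the former H2, C4 and the cyclobutyl group.

Conventions for the numbers from here on: here the level is B3LYP-D3(BJ)/def2-SVP in the gas phase, energies are told in electronic energy and a barrier is measured from the minimum at the reactant end of the path, save where something else is named. By bond order is meant the Wiberg bond order in the IAO basis, by charge the IAO charge.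

The atoms to watch along the path are H2, C2 and N6. The point at 6% of the stretch of the path in which the bonds change has an electronic energy at B3LYP-D3(BJ)/def2-SVP in the gas phase of 9.4 kcal/mol above the minimum at the reactant end of the path, with 1.92 Å for H2-N6 (bond order 0.06), 1.10 Å for H2-C2 (0.88).

Where does the transition state lie? The transition state is reached at 48% of the stretch of the path in which the bonds change. How high is the climb to it? The calculation gives a barrier that comes to 24.5 kcal/mol above the minimum at the reactant end of the path, in electronic energy at B3LYP-D3(BJ)/def2-SVP in the gas phase. Right beside that stands a barrier that comes to 28.6 kcal/mol above the minimum at the reactant end of the path, in electronic energy at ωB97M-V/def2-TZVP//B3LYP-D3(BJ)/def2-SVP in the gas phase.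

How far have the bond changes come at the transition state? Judged by how far the bond changes have come at the transition state, 52% on average (under 40% early, over 60% late), the transition state is central; the per cent of the stretch says where it lies on the way, which is another measure. The path has a single stage.

Now H2, C2 and N6 once more. The point at 95% of the stretch of the path in which the bonds change has an electronic energy at B3LYP-D3(BJ)/def2-SVP in the gas phase of 9.0 kcal/mol above the minimum at the reactant end of the path, with 1.02 Å for H2-N6 (bond order 0.82), 1.89 Å for H2-C2 (0.06). At 95% of that stretch the path is not yet at its end: the energy there lies 7.2 kcal/mol above the minimum at the product end of the path. For the step as drawn, the calculation finds a reaction energy that comes to 1.8 kcal/mol between the minima at the two ends of the path, in electronic energy at B3LYP-D3(BJ)/def2-SVP in the gas phase.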